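We write the step on the board and read the bonds to make and break straight off it: `C[CH:3]=[CH2:10].COc1ccc([C:5](=[O:8])[O:6][OH:9])cc1>>C[C@H:3]1[CH2:10][O:9]1.COc1ccc([C:5]([OH:8])=[O:6])cc1`. C10-O9 and C3-O9 form, H9-O8 forms, O9-H9 breaks and O9-O6 breaks. That is three new bonds and two lost. On the left, O9 is the outer oxygen of the peroxide chain, bonded to O6 and H9. On the right, it sits in a three-membered ring with C3 and C10. C3 carries the methyl group and C10 is the methylene end. H9 ends up on O8, the carbonyl oxygen of the acid. In the same step C10-C3 drops to a single bond, C5-O8 drops to a single bond and O6-C5 rises to a double bond. The methoxy-substituted benzene ring on C5 is drawn alike on both sides.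

As drawn, from left to right, this step is an epoxidation of an alkene by a peracid (the Prilezhaev reaction).

We have the saddle point and the minima on both sides optimised at B3LYP-D3(BJ)/def2-SVP, and every other level we look at today is a single point on those geometries. Some questions go on the board. How high is this saddle point above the separated molecules at each level? How far apart do the two sides of the equation lie? And how far does each barrier stand from the one at the geometry's own level?

One convention for the board: read every energy as electronic energy at B3LYP-D3(BJ)/def2-SVP in the gas phase unless the sentence names something else, and every barrier as measured from the separated molecules.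

We start from a barrier of 13.2 kcal/mol above the separated molecules, in electronic energy at B3LYP-D3(BJ)/def2-SVP in the gas phase. Beside it we write a barrier of 14.2 kcal/mol above the separated molecules, in electronic energy at B3LYP-D3(BJ)/def2-TZVP//B3LYP-D3(BJ)/def2-SVP in the gas phase. The next line carries a barrier of 16.4 kcal/mol above the separated molecules, in electronic energy at PBE0-D3(BJ)/def2-SVP//B3LYP-D3(BJ)/def2-SVP in the gas phase. The next name on the board brings a barrier of 25.3 kcal/mol above the separated molecules, in electronic energy at M06-2X/6-31G(d)//B3LYP-D3(BJ)/def2-SVP in the gas phase. With its other basis set, the calculation has a barrier of 27.4 kcal/mol above the separated molecules, in electronic energy at M06-2X/def2-TZVP//B3LYP-D3(BJ)/def2-SVP in the gas phase. The last line holds a barrier of 20.8 kcal/mol above the separated molecules, in electronic energy at ωB97X-D/6-311+G(d,p)//B3LYP-D3(BJ)/def2-SVP in the gas phase.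

Now the two ends of the equation, in the same order of levels. We begin again at the top, with a reaction energy of -48.3 kcal/mol between the separate, relaxed molecules of the two sides, in electronic energy at B3LYP-D3(BJ)/def2-SVP in the gas phase. Its neighbour on the board is a reaction energy of -46.0 kcal/mol between the separate, relaxed molecules of the two sides, in electronic energy at B3LYP-D3(BJ)/def2-TZVP//B3LYP-D3(BJ)/def2-SVP in the gas phase. The third line has a reaction energy of -53.6 kcal/mol between the separate, relaxed molecules of the two sides, in electronic energy at PBE0-D3(BJ)/def2-SVP//B3LYP-D3(BJ)/def2-SVP in the gas phase. The fourth entry is a reaction energy of -54.5 kcal/mol between the separate, relaxed molecules of the two sides, in electronic energy at M06-2X/6-31G(d)//B3LYP-D3(BJ)/def2-SVP in the gas phase. Under it we note a reaction energy of -53.8 kcal/mol between the separate, relaxed molecules of the two sides, in electronic energy at M06-2X/def2-TZVP//B3LYP-D3(BJ)/def2-SVP in the gas phase. We close the column with a reaction energy of -52.7 kcal/mol between the separate, relaxed molecules of the two sides, in electronic energy at ωB97X-D/6-311+G(d,p)//B3LYP-D3(BJ)/def2-SVP in the gas phase.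

Next we go back to the barriers and take each level in turn against the geometry's own. Starting at the top of the column, set against B3LYP-D3(BJ)/def2-SVP, B3LYP-D3(BJ)/def2-TZVP//B3LYP-D3(BJ)/def2-SVP moves the barrier, counted from the separated molecules, by 1.0 kcal/mol, which counts as about the same, both in electronic energy in the gas phase. On the next line, set against B3LYP-D3(BJ)/def2-SVP, PBE0-D3(BJ)/def2-SVP//B3LYP-D3(BJ)/def2-SVP raises the barrier, counted from the separated molecules, by 3.2 kcal/mol, both in electronic energy in the gas phase. For the first of the remaining entries, set against B3LYP-D3(BJ)/def2-SVP, M06-2X/6-31G(d)//B3LYP-D3(BJ)/def2-SVP raises the barrier, counted from the separated molecules, by 12.1 kcal/mol, both in electronic energy in the gas phase. One line down, set against B3LYP-D3(BJ)/def2-SVP, M06-2X/def2-TZVP//B3LYP-D3(BJ)/def2-SVP raises the barrier, counted from the separated molecules, by 14.2 kcal/mol, both in electronic energy in the gas phase. And on the bottom line, set against B3LYP-D3(BJ)/def2-SVP, ωB97X-D/6-311+G(d,p)//B3LYP-D3(BJ)/def2-SVP raises the barrier, counted from the separated molecules, by 7.6 kcal/mol, both in electronic energy in the gas phase. Outside that comparison, ωB97M-V/def2-TZVP, which benchmarks usually find more accurate, gives this step a barrier of 23.4 kcal/mol on the same geometries. ωB97M-V/def2-TZVP also gives this step a reaction energy of -50.2 kcal/mol, though there it is not clearly the better level.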